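Reaction to work through: `COC(=O)O[C@@H]1C[C@H:2]2[CH:9]=[CH:5][C@:6]1(C(=O)OC)[C:3](=O)[O:7]2>>COC(=O)O[C@@H]1C[CH:2]=[CH:9][CH:5]=[C:6]1C(=O)OC.O=[C:3]=[O:7]`.

C6 is a quaternary carbon: it carries the methyl ester group, bonded through the ester's carbonyl carbon, along with the lactone carbonyl carbon C3, the alkene carbon C5 and a ring carbon bearing a methyl carbonate group. That carbonate group is attached through oxygen, which puts it on the atom right next to C6. From this carbon a methylene group leads on to C2. C2 carries one hydrogen, the lactone oxygen O7 and the alkene carbon C9. The reactant is a lactone: C3 has its own carbonyl oxygen and a single bond to O7, and these two atoms link C6 to C2. The second link between C2 and C6 is the alkene C5-C9, with one hydrogen on each end.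

Two bonds break, C6-C3 and C2-O7, and C3 and O7 leave with the carbonyl oxygen as carbon dioxide, where O7-C3 rises to a double bond. In the ring, C5-C9 drops to a single bond, and C6-C5 and C9-C2 each rise to a double bond. New in the organic product is a conjugated diene running from C2 to C6, with the ester group on the C6 end and a hydrogen on the C2 end.

Of this reaction's class 57 reactions are computed by us and summarised on a card (the numbers of one class's reactions, counted together); each is, as drawn, a retro-Diels-Alder loss of carbon dioxide from the bicyclic adduct of a 2-pyrone and an alkene; these reactions all start from the adduct of 2-pyrone, methyl 2-pyrone-3-carboxylate or methyl 2-pyrone-5-carboxylate, and a monosubstituted alkene. A barrier counts from the minimum at the reactant end of the path; all energies are electronic, at ωB97M-V/def2-TZVP//B3LYP-D3(BJ)/def2-SVP in the gas phase. The card's barriers: median 38.5 kcal/mol; eight in ten from 35.9 kcal/mol to 39.8 kcal/mol. Estimating each member by the median of all the others gives a mean absolute error of 1.1 kcal/mol, and 81% of the members come out within two kcal/mol. The estimate for this reaction is 38.5 kcal/mol: the median of the members beside it. The barrier that the calculation finds for this reaction is 35.3 kcal/mol. The range of eight in ten of the card's barriers has this one under its lower end. The estimate is 3.2 kcal/mol too high; this miss is larger than the card's mean error, 1.1 kcal/mol. At the saddle point, eight of ten of the card's reactions show C6-C3 at 1.79 Å to 1.84 Å; estimate 1.83 Å, calculation 1.85 Å; eight of ten of the card's reactions show C2-O7 at 2.12 Å to 2.19 Å; estimate 2.14 Å, calculation 2.11 Å.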